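Start with what the forecaster could see, and what it could not. It had the two structures, the bonds that change, the level, the medium and the question; it had no number from the calculation. You get the same view: `[CH2:4]=[N+:2]=[N-:1].COc1ccc([C:8]#[CH:3])cc1>>COc1ccc([C:8]2=[CH:3][N:1]=[N:2][CH2:4]2)cc1`.

The step drawn here, read from left to right, is a 1,3-dipolar cycloaddition of a diazo compound to an alkyne.

Partner A is `[CH2:4]=[N+:2]=[N-:1]`, which bears N1, N2 and C4, and partner B is `[CH:3]#[C:8]c1ccc(OC)cc1`, which bears C3 and C8.

Read the drawing with care. The terminal carbon C4 of partner A meets C8, the alkyne carbon that carries the methoxyphenyl ring, and the terminal nitrogen N1 meets C3, the alkyne carbon that carries hydrogen. Two bonds form, C4-C8 and N1-C3. In the product a ring of five atoms closes, with N2 between N1 and C4.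

What can you make of that without a computer? The forecaster reasoned that C4 should act as the nucleophilic end and approach C8, where the methoxyphenyl ring could support developing positive character. It reasoned that this conjugation should leave the two forming bonds unequal, with C4-C8 the shorter. The forecaster argued that N1-C3 should be the longer bond because the electronegative nitrogen would interact weakly at a given separation. And the height of the barrier? The forecaster thought partner A should be reactive and partner B only mildly activated, and it judged that the alkyne would lack the favourable geometry of an alkene for the approach. Last, the look of the transition state: the forecaster reasoned that a strongly exothermic step should have an early saddle point with long forming bonds.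

Now the calculation. What kind of path is it? The path runs in one stage.

Where do the partners stand at the saddle point? On the carbon side, the optimised structure has a C4-C8 distance of 2.27 Å at the transition state. The forecast of 2.22 Å for C4-C8 is 0.05 Å shorter than the calculated value and counts as a hit. Turn to the nitrogen side, where the calculation finds an N1-C3 distance of 2.30 Å. The forecast of 2.55 Å for N1-C3 is 0.25 Å longer than the calculated value. The finished ring carries a C4-C8 distance of 1.50 Å at the product end of the path and an N1-C3 distance of 1.42 Å.

How far have the bonds come by the saddle point? The charges are IAO charges and the bond orders are of Wiberg's kind, in the IAO basis, at B3LYP-D3(BJ)/def2-SVP. The new bonds show a C4-C8 bond order of 0.30 at the transition state and an N1-C3 bond order of 0.27. In the same geometry the bonds of the partners stand at a C4-N2 bond order of 1.33, a C8-C3 bond order of 2.51 and an N2-N1 bond order of 2.30. C4-C8 has made 29% of its change in bond order, and N1-C3 has made 23% of its change in bond order. The two forming bonds have made 26% of their change in bond order on average, with a synchronicity of 0.89 at the transition state. The blind forecast that the transition state would be early holds: the saddle point is early.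

What does it cost to reach that geometry? Unless the sentence names something else, read every energy as electronic energy at ωB97M-V/def2-TZVP on geometries from B3LYP-D3(BJ)/def2-SVP in the gas phase and every barrier as measured from the complex of the two partners. Begin with the partners one at a time: the electronic distortion energy of partner B at B3LYP-D3(BJ)/def2-SVP in the gas phase, 11.4 kcal/mol, is smaller than that of partner A, 16.8 kcal/mol. Set beside those costs, the pair has an electronic interaction energy of -12.7 kcal/mol between the two distorted partners at the transition state at B3LYP-D3(BJ)/def2-SVP in the gas phase. What of the frontier orbitals? Across the pair, the gap from the HOMO of partner A to the LUMO of partner B at B3LYP-D3(BJ)/def2-SVP, 5.4 eV, is larger than the gap from the HOMO of partner B to the LUMO of partner A at B3LYP-D3(BJ)/def2-SVP, 4.6 eV.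

The step as drawn has a reaction energy of -53.7 kcal/mol at ωB97M-V/def2-TZVP//B3LYP-D3(BJ)/def2-SVP in the gas phase, in electronic energy, between the minima at the two ends of the path. And the top of the climb? One figure is a 15.6 kcal/mol barrier at B3LYP-D3(BJ)/def2-SVP in the gas phase, in electronic energy, above the separated molecules. The value to hold on to is a 21.5 kcal/mol barrier at ωB97M-V/def2-TZVP//B3LYP-D3(BJ)/def2-SVP in the gas phase, in electronic energy, above the complex of the two partners. The blind forecast of 14.0 kcal/mol for the barrier in electronic energy above the complex of the two partners at ωB97M-V/def2-TZVP//B3LYP-D3(BJ)/def2-SVP in the gas phase lies 7.5 kcal/mol under the calculated value.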